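On seeing the structures, the forecaster thought of a ring closure in which both new bonds are made through one transition state. What has to be settled before that thought can be weighed? To begin with, who is who: partner A is `[CH2:8]=[CH:5][C:7](=[CH2:6])C`, which bears C5, C6, C7 and C8, and partner B is `O=C1C=CC(=O)[C:1](F)=[CH:3]1`, which bears C1 and C3. As drawn, C8 and C6 are the two methylene ends of the four-carbon chain C8, C5, C7, C6, and C7 bears the methyl group. C1 and C3 are joined by a double bond in a six-membered ring with two carbonyl groups, and C1 bears the fluorine. C8-C3 forms and C6-C1 forms. C5-C7 rises to a double bond, while C8-C5, C7-C6 and C3-C1 each drop to a single bond. The reacting atoms make a ring of six at the transition state, and the arrangement treated is the exo one.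

The forecaster reasoned that the two carbonyl groups pull density from the double bond of the ring and that the methyl group pushes density into the chain. It reasoned that the two molecules should therefore suit each other, and it expected a barrier of middling height, set somewhat upward for the exo arrangement. On the lengths, the forecaster argued that the fluorine makes C1 the harder carbon to reach and that C3 should accept a chain end more readily. It thought that C6, next to the methyl-bearing carbon, would be the harder end of the chain to bring in, so that C6-C1 should be the longer contact and C8-C3 the shorter. The forecaster judged both contacts to lie midway between separation and finished bonds, so it expected a central transition state.

How long are the two contacts at the saddle point? For the pair without fluorine, the optimised structure has a C8-C3 distance of 2.27 Å at the transition state. On that length, the forecast of 2.15 Å for C8-C3 is 0.12 Å shorter than the calculated value and counts as a hit. The contact at the fluorinated carbon comes next, and here the geometry shows a C6-C1 distance of 2.24 Å. The forecast of 2.45 Å for C6-C1 is 0.21 Å longer than the calculated value. Is this stationary point a true saddle, and what moves in it? The frequency analysis yields a single imaginary frequency of 451i cm-1, and C8-C3 makes up 48% of the stretching of the two forming bonds in the imaginary mode. Followed to either side, along the path the bonds change in one stage.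

A length alone does not say how much bonding there is, so a measure must be named: the charges are IAO charges and the bond orders are of Wiberg's kind, in the IAO basis, at B3LYP-D3(BJ)/def2-SVP. By that measure, the bond order of C8-C3 at the transition state, 0.33, and that of C6-C1, 0.33, are about the same. An old double bond and the new one can be asked the same question, and the analysis returns a C3-C1 bond order of 1.37 at the transition state and a C5-C7 bond order of 1.34. Does charge pass between the molecules? At this point partner A has given up 0.18 e of charge at the transition state. How far along the whole change is the saddle point? In the calculation, on average the two forming bonds stand at 34% of their change in bond order at the transition state. As to its place on the path, the blind forecast that the transition state would be central does not hold: this is an early transition state.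

What remains is the height, and a height means nothing until its convention is fixed: barriers are counted from the separated molecules; unless something else is named they are given in electronic energy, in the gas phase, at M06-2X/def2-TZVP//B3LYP-D3(BJ)/def2-SVP. What does bending each molecule into shape cost? Here the electronic distortion energy of partner B at B3LYP-D3(BJ)/def2-SVP in the gas phase, 11.2 kcal/mol, is smaller than that of partner A, 21.7 kcal/mol. Against these costs stands an electronic interaction energy of -22.1 kcal/mol between the two distorted partners at the transition state at B3LYP-D3(BJ)/def2-SVP in the gas phase. At the level of the geometry the climb comes out as a barrier in electronic energy above the separated molecules at B3LYP-D3(BJ)/def2-SVP in the gas phase that comes to 10.7 kcal/mol. What lies on the far side is a reaction energy in electronic energy between the separate, relaxed molecules of the two sides at M06-2X/def2-TZVP//B3LYP-D3(BJ)/def2-SVP in the gas phase that comes to -44.1 kcal/mol. The single-point energies on the same geometries give a barrier in electronic energy above the separated molecules at M06-2X/def2-TZVP//B3LYP-D3(BJ)/def2-SVP in the gas phase that comes to 16.8 kcal/mol. For this last quantity, the blind forecast of 17.0 kcal/mol for the barrier in electronic energy above the separated molecules at M06-2X/def2-TZVP//B3LYP-D3(BJ)/def2-SVP in the gas phase lies 0.2 kcal/mol over the calculated value and counts as a hit.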